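`CN[CH:4]=[CH2:9].C[O:5][CH3:6]`

Take C6-C9, O5-C4 and C6-O5, the bonds to be made and broken here, and hold them against the reaction as drawn: `CN[CH:4]=[CH2:9].C[O:5][CH3:6]>>CN[CH:4]([O:5]C)[CH2:9][CH3:6]`. What changes in this step is this: a carbon-carbon bond forms, a carbon-oxygen bond forms, a carbon-oxygen bond breaks and a carbon-carbon double bond becomes a single bond; the class of this step holds steps that start from two molecules, taken from a public data set and computed anew, that share one pattern of such changes with it. Membership goes by the changing bonds and by which of them share an atom, not by what else the molecules bear; the largest member has 10 non-hydrogen atoms.

What are the two molecules? On the left you have an alkene with a nitrogen on it: C4 is double-bonded to C9, C4 carries one hydrogen and the nitrogen of a methylamino group, and C9 is a methylene end with two hydrogens. Its partner is dimethyl ether, in which O5 holds two methyl groups; the methyl carbon labelled C6 is the one that reacts. What becomes of that methyl carbon? The C6-O5 bond breaks, and C6, with its three hydrogens, is bonded to C9 through the new bond C6-C9. And the oxygen? O5, with the other methyl group still on it, is bonded to C4 through the new bond O5-C4. C4-C9 drops to a single bond. At the saddle point, C4, C9, C6 and O5 form a ring of four atoms. What is new in the product? You now find C4 bearing a hydrogen, the methylamino nitrogen, the methoxy oxygen O5 and C9, while C9, now a methylene carbon, bears the methyl carbon C6.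

One level throughout, B3LYP-D3(BJ)/def2-SVP, geometries and harmonic frequencies included; 298.15 K, ideal gases at 1 atm each; in this class two molecules meet at the saddle point; each barrier is taken from the separated molecules. To reach a free energy of activation the electronic barrier is corrected for zero-point energy, for thermal enthalpy and, through minus the temperature times its change, for entropy. A correction of +8.8 kcal/mol leads from this step's barrier of 74.7 kcal/mol in electronic energy to 83.5 kcal/mol in free energy. Two molecules become one unit at the saddle point, so free motion turns into vibration: the entropy term alone comes to +10.2 kcal/mol. 170 of this class's steps give a median correction of +12.6 kcal/mol; their middle four fifths span +9.8 kcal/mol to +14.2 kcal/mol; the step told here lies under that range. With 12.6 kcal/mol added, the electronic barrier met the barrier in free energy within 2.8 kcal/mol in at least four of five counted steps; the same serves for a further step of the class. On this step the rule predicts 87.3 kcal/mol, the calculation finds 83.5 kcal/mol, 3.8 kcal/mol away, outside the margin.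

How often such an estimate holds was counted on some computed cases of the class; for further cases it may hold less often.

This step's electronic barrier is better taken from ωB97M-V/def2-TZVP, which on the same geometries gives 82.0 kcal/mol.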